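As drawn in `C/[CH:2]=[CH:3]\[CH:5]=[CH:1]/O>>C[CH:2]1[CH:1](O)[CH:5]=[CH:3]1`, a hydroxyl group sits on C1 and a methyl group on C2, the two ends of a chain of four carbon atoms in the sequence C1, C5, C3, C2, with double bonds drawn at C1-C5 and C3-C2 and a single bond at C5-C3. Sorted by what happens to the bonds, this step stands with steps that start from one molecule, from a public data set, recomputed alike, in which likewise a carbon-carbon bond forms, a carbon-carbon single bond becomes a double bond and two carbon-carbon double bonds become single bonds. Membership goes by the changing bonds and by which of them share an atom, not by what else the molecule bears; the largest member has 10 non-hydrogen atoms. The reactant is an open-chain conjugated dienol, with one hydrogen on each of the four chain carbons. Both double bonds are drawn cis: the hydroxyl group and C3 stand on one side of C1-C5, and the methyl group and C5 on one side of C3-C2. The two chain ends become bonded to each other as C1-C2 forms. C1-C5 drops to a single bond, C3-C2 drops to a single bond, and C5-C3 rises to a double bond. At the saddle point, C1, C2, C3 and C5 form a ring of four atoms. The product is a cyclobutene whose ring is closed by the new C1-C2 bond, with the hydroxyl-bearing C1 and the methyl-bearing C2 now saturated neighbours and C5 and C3 as its two alkene carbons. Gas phase, electronic energies, barriers from the minimum at the reactant end of the path; the geometries come from B3LYP-D3(BJ)/def2-SVP. This step's barrier reads 61.1 kcal/mol at M06-2X/def2-TZVP and 59.6 kcal/mol at ωB97M-V/def2-TZVP, a move by -1.5 kcal/mol. The 388 steps of its class computed alike show -1.5 kcal/mol in the median for that change, eight of ten between -1.9 kcal/mol and -1.1 kcal/mol: this step lies inside that span. The barrier at ωB97M-V/def2-TZVP of a next step computed alike is estimated by its barrier at M06-2X/def2-TZVP with the class's median added, give or take 0.4 kcal/mol: the sum lay that near in eight of ten or more of the steps counted. For this step the sum of 61.1 kcal/mol and the median is 59.6 kcal/mol; the barrier at ωB97M-V/def2-TZVP is 59.6 kcal/mol, 0.0 kcal/mol away, within the allowance; without the median the distance is 1.5 kcal/mol. This step is one of the 388 steps counted.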